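"How high is the barrier when this ring loses carbon monoxide, given that one saddle point can be quoted as several numbers?"

Let us begin with the step as drawn: `CO[C:10]1=[C:7](C#N)[C:3](=[O:5])[C:2](=[O:4])[O:6]1>>CO[C:10]([C:7](C#N)=[C:3]=[O:5])=[O:6].[C-:2]#[O+:4]`. The ring has five atoms: C2, C3, C7, C10 and O6. A methoxy group sits on C10 and a cyano group on C7, and those two carbons share the ring double bond. C2 and C3 are neighbouring carbonyl carbons, with O4 on C2 and O5 on C3, and O6 joins C2 back to C10.

Two bonds break, O6-C2 and C2-C3, and C2 leaves with O4 as `[C-]#[O+]`. In what remains, O6-C10 rises to a double bond, C3-C7 rises to a double bond, and C7-C10 drops to a single bond. That gives `CO[C:10](=[O:6])[C:7](=[C:3]=[O:5])C#N`, in which C7 carries the cyano group, the ester group and the doubly bonded C3.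

The step drawn here, read from left to right, is a loss of carbon monoxide from a furan-2,3-dione to an alpha-oxoketene.

What might one guess from these structures alone? The forecaster reasoned that two bonds had to be substantially broken before the new pi systems could form. It expected a moderate barrier from this. The forecaster pictured the ring with its two adjacent carbonyls as a destabilized arrangement. It expected the small, very stable carbon monoxide to repay the two lost sigma bonds, along with a new pi bond and a strengthened carbon-oxygen bond. That trade should leave the step close to thermoneutral and slightly downhill in electronic energy.

Now for the climb itself, and for the terms of the count.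

Unless something else is named, barriers are counted from the reactant at its lowest located minimum and given in electronic energy, in the gas phase, at ωB97M-V/def2-TZVP//B3LYP-D3(BJ)/def2-SVP. On that footing the calculation arrives at a 17.2 kcal/mol barrier above the reactant at its lowest located minimum, in electronic energy at ωB97M-V/def2-TZVP//B3LYP-D3(BJ)/def2-SVP in the gas phase. The blind forecast of 31.0 kcal/mol for the barrier in electronic energy above the reactant at its lowest located minimum at ωB97M-V/def2-TZVP//B3LYP-D3(BJ)/def2-SVP in the gas phase came out 13.8 kcal/mol too high.

Next, ask where the count starts. The path has a minimum of its own at its reactant end. Taken from there, the calculation reports a 17.2 kcal/mol barrier above the minimum at the reactant end of the path, in electronic energy at ωB97M-V/def2-TZVP//B3LYP-D3(BJ)/def2-SVP in the gas phase.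

Now hold the structures fixed and change only the level. One set of structures, the saddle point and the minima on both sides as optimised at B3LYP-D3(BJ)/def2-SVP, gives a barrier in electronic energy above the reactant at its lowest located minimum in the gas phase of 18.8 kcal/mol at B3LYP-D3(BJ)/def2-SVP, 19.2 kcal/mol at M06-2X/6-31G(d), 24.9 kcal/mol at PBE0-D3(BJ)/def2-SVP, 22.5 kcal/mol at PBE0-D3(BJ)/def2-TZVP and 17.2 kcal/mol at ωB97M-V/def2-TZVP. Compare each level in turn with the one that made the geometries. In electronic energy in the gas phase, the change from B3LYP-D3(BJ)/def2-SVP to M06-2X/6-31G(d)//B3LYP-D3(BJ)/def2-SVP moves the barrier, counted from the reactant at its lowest located minimum, by 0.4 kcal/mol: the two values count as about the same. Next, in electronic energy in the gas phase, the change from B3LYP-D3(BJ)/def2-SVP to PBE0-D3(BJ)/def2-SVP//B3LYP-D3(BJ)/def2-SVP raises the barrier, counted from the reactant at its lowest located minimum, by 6.1 kcal/mol. Then, in electronic energy in the gas phase, the change from B3LYP-D3(BJ)/def2-SVP to PBE0-D3(BJ)/def2-TZVP//B3LYP-D3(BJ)/def2-SVP raises the barrier, counted from the reactant at its lowest located minimum, by 3.7 kcal/mol.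

The medium comes at the end, in four settings. Going from the gas phase to a conductor-like polarizable continuum model of toluene at B3LYP-D3(BJ)/def2-SVP, in electronic energy, raises the barrier, counted from the reactant at its lowest located minimum, by 2.2 kcal/mol, and going from the gas phase to the SMD (solvation model based on density) continuum model of toluene at B3LYP-D3(BJ)/def2-SVP, in electronic energy, raises the barrier, counted from the reactant at its lowest located minimum, by 3.3 kcal/mol. Likewise, going from the gas phase to a conductor-like polarizable continuum model of acetonitrile at B3LYP-D3(BJ)/def2-SVP, in electronic energy, raises the barrier, counted from the reactant at its lowest located minimum, by 4.2 kcal/mol, and going from the gas phase to the SMD (solvation model based on density) continuum model of acetonitrile at B3LYP-D3(BJ)/def2-SVP, in electronic energy, raises the barrier, counted from the reactant at its lowest located minimum, by 5.4 kcal/mol.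

Where, then, does the step lead?

The step has a reaction energy that comes to 2.9 kcal/mol between the minima at the two ends of the path, in electronic energy at ωB97M-V/def2-TZVP//B3LYP-D3(BJ)/def2-SVP in the gas phase. The path also shows a reaction energy that comes to 10.3 kcal/mol between the minima at the two ends of the path, in electronic energy at B3LYP-D3(BJ)/def2-SVP in the gas phase. The calculation reaches a reaction energy that comes to 5.3 kcal/mol between the separate, relaxed molecules of the two sides, in electronic energy at ωB97M-V/def2-TZVP//B3LYP-D3(BJ)/def2-SVP in the gas phase. The blind forecast of -4.0 kcal/mol for the reaction energy in electronic energy between the separate, relaxed molecules of the two sides at ωB97M-V/def2-TZVP//B3LYP-D3(BJ)/def2-SVP in the gas phase came out 9.3 kcal/mol too low.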